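How does nitrous oxide add to this alkene, bond by bond, and how high is the climb?

Good question; the place to begin is the ring of atoms in which the bonds change, and the reaction as drawn shows it: `[N-:6]=[N+:4]=[O:8].C/[CH:5]=[CH:3]\[N+](=O)[O-]>>C[C@@H:5]1[N:6]=[N:4][O:8][C@@H:3]1[N+](=O)[O-]`. That ring holds five atoms, O8, N4, N6, C5 and C3. As drawn, from left to right, this step is a 1,3-dipolar cycloaddition of nitrous oxide to an alkene.

Take the two molecules one at a time. In `[N-:6]=[N+:4]=[O:8]` the chain runs N6, N4, O8, with N4 in the middle; N6 carries the formal negative charge and N4 the formal positive one. In `C/[CH:5]=[CH:3]\[N+](=O)[O-]` the double bond joins C3 and C5; C3 bears the nitro group and C5 bears the methyl group. Now read the other side, `C[C@@H:5]1[N:6]=[N:4][O:8][C@@H:3]1[N+](=O)[O-]`. Here O8 is bonded to C3 and N6 to C5, so the chain and the alkene carbons make one ring. Two bonds form, O8-C3 and N6-C5. O8-N4 drops to a single bond, and C3-C5 drops to a single bond. N6-N4 is drawn double on both sides, and the ring shows no formal charge on N6 or N4. The nitro group stays on C3 and the methyl group stays on C5.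

That is all the drawing gives; the rest comes from following the path in the calculation. Before any numbers, two conventions: unless something else is named, an energy here is an electronic energy at B3LYP-D3(BJ)/def2-SVP in the gas phase and a barrier is counted from the complex of the two partners. Also, the bond orders are of Wiberg's kind, in the IAO basis.

Begin with the distances between the atoms that form the new bonds, O8-C3 and N6-C5. The point at 4% of the stretch of the path in which the bonds change has an electronic energy at B3LYP-D3(BJ)/def2-SVP in the gas phase of 16.2 kcal/mol above the complex of the two partners, with 2.43 Å for O8-C3 (bond order 0.05), 2.39 Å for N6-C5 (0.07). The path has a single stage.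

Where does the transition state lie? The transition state is reached at 46% of the stretch of the path in which the bonds change. How high is the barrier at that point? The climb comes out as a barrier that comes to 31.8 kcal/mol above the complex of the two partners, in electronic energy at B3LYP-D3(BJ)/def2-SVP in the gas phase. Beside it stands a barrier that comes to 34.9 kcal/mol above the complex of the two partners, in electronic energy at ωB97M-V/def2-TZVP//B3LYP-D3(BJ)/def2-SVP in the gas phase. How far have the bond changes come at the transition state? Judged by how far the bond changes have come at the transition state, 42% on average (under 40% early, over 60% late), the transition state is central; the per cent of the stretch says where it lies on the way, which is another measure.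

Look once more at the two new bonds, O8-C3 and N6-C5. The point at 50% of the stretch of the path in which the bonds change has an electronic energy at B3LYP-D3(BJ)/def2-SVP in the gas phase of 31.5 kcal/mol above the complex of the two partners, with 2.01 Å for O8-C3 (bond order 0.40), 1.88 Å for N6-C5 (0.54). The point at 50% of that stretch is not the path's end: its energy stands 35.1 kcal/mol above the minimum at the product end of the path. The calculation gives a reaction energy of -3.6 kcal/mol between the minima at the two ends of the path, in electronic energy at B3LYP-D3(BJ)/def2-SVP in the gas phase. This step's reaction energy is better taken from ωB97M-V/def2-TZVP, which on the same geometries gives -10.8 kcal/mol.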